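What the forecaster could see was the pair of drawings, the bonds that change, and the method to be used; no energy, length or bond order of the calculation was available to it. The reactant is `C=C[C:1]([C:9](=O)[CH2:8][OH:2])=[CH2:5]`. Its hydroxyl group, O2 with H2, sits on the methylene carbon C8, which is bonded to the carbonyl carbon C9. C9 is bonded to C1, and C1 carries both a vinyl group and the terminal methylene C5. The products are `[O:2]=[CH2:8]` and `C=C[C:1](=[C:9]=O)[CH3:5]`. Set side by side, the drawings say what has to change. C5-H2 forms, O2-H2 breaks and C8-C9 breaks. C8-O2 rises to a double bond, C9-C1 rises to a double bond, and C1-C5 drops to a single bond. The six reacting atoms H2, O2, C8, C9, C1 and C5 make up the ring of the transition state.

From these drawings the forecaster reasoned toward a barrier by analogy. It thought of related fragmentations of hydroxy olefins and hydroxy ketones as a baseline. The forecaster argued that a carbon atom rather than an oxygen atom takes up the hydrogen here, and that the product is a high-energy ketene, so the barrier should lie above that baseline. Two features were expected to soften this. The forecaster thought that developing ketene-enolate character would let C5 accept the proton. It also reasoned that the vinyl group on C1 would keep conjugation with the developing double bond between C1 and C9.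

On the position of the transition state, the forecaster reasoned that the step costs much energy, so the saddle point should resemble the products. The bond from C8 to C9 was expected to be substantially broken, and the forecaster argued that a bond to an acyl carbon that is becoming linear would need a large stretch. The hydrogen transfer from oxygen to carbon was expected to be slightly beyond its middle, which should make the new bond from C5 to H2 rather short. The forecaster concluded that both bond changes pointed to a late position.

Bond orders (Wiberg, IAO basis) and IAO charges are ours, at B3LYP-D3(BJ)/def2-SVP on the geometries of the RGD1 data set. The saddle point and the energies are that set's own: electronic energies at B3LYP-D3/TZVP in the gas phase, each side as the set optimised it, each molecule on its own. The set assigned the saddle point to this reaction with a trained classifier, and it reports no path followed from it at a DFT level.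

The geometry of the six-membered ring comes before the energies. For the hydrogen in transfer, the optimised saddle point has a C5-H2 distance of 1.24 Å at the transition state and an O2-H2 distance of 1.39 Å. On the new bond to carbon: the forecast of 1.35 Å for C5-H2 is 0.11 Å longer than the calculated value and counts as a hit. The carbon-carbon bond that releases the formaldehyde unit is the other length at issue, and the calculation finds a C8-C9 distance of 1.91 Å. The forecast of 2.15 Å for C8-C9 is 0.24 Å longer than the calculated value.

Bond orders describe the same picture in another currency. The two bonds of the transferred hydrogen appear as C5-H2 with a bond order of 0.58 and O2-H2 with a bond order of 0.31, and the cleaving bond as C8-C9 with a bond order of 0.50. The three bonds that only change their order stand at intermediate values: C8-O2 with a bond order of 1.38, C9-C1 with a bond order of 1.22 and C1-C5 with a bond order of 1.25. Expressed as shares of each bond's change between reactant and products, C5-H2 has made 61% of its change in bond order, and O2-H2 has made 65% of its change in bond order. For the carbon-carbon bond, C8-C9 has made 47% of its change in bond order. Within the hydrogen transfer, O2-H2 and C5-H2 are about equally far along at the transition state, and O2-H2 is further along than C8-C9 at the transition state. What these shares amount to overall has its own figure: on average the three forming and breaking bonds stand at 58% of their change in bond order at the transition state. As to where that places the saddle point, the blind forecast that the transition state would be late does not hold: this is a central transition state.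

The energies remain. The data set's values for the two sides yield a 14.4 kcal/mol reaction energy. For the back reaction of formaldehyde with the ketene there is a reverse barrier of 30.5 kcal/mol above the separate products. In the forward direction the computed saddle point corresponds to a barrier above the reactant that comes to 45.0 kcal/mol. Against this number, the blind forecast of 52.0 kcal/mol for the barrier lies 7.0 kcal/mol over the calculated value.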